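What barrier and what transition state belong to the step `CC(C)CC[S:6]C.[CH3:7][Br:4]>>CC(C)CC[S@@+:6](C)[CH3:7].[Br-:4]`?

The forecaster could see the two structures, the bonds that change, the level and the medium, and it could see no number of the calculation. The step drawn here, read from left to right, is a bimolecular alkylation of a sulfide by an alkyl halide to a sulfonium salt. Partner A is `C[S:6]CCC(C)C`, which bears S6, and partner B is `[CH3:7][Br:4]`, which bears Br4 and C7. In the drawing, S6 of partner A carries a methyl group and a branched five-carbon chain. C7 of partner B carries three hydrogens and Br4. S6-C7 forms and C7-Br4 breaks, and the two neutral partners end as a sulfonium cation and a bromide anion.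

The forecaster reasoned that S6 would attack C7 from the side opposite Br4. It reasoned that sulfur would act as a soft nucleophile toward a soft methyl carbon, and it guessed a barrier from that. It expected S6-C7 to stay long at the transition state because of the size of sulfur. It expected C7-Br4 to be stretched there as well. It judged that the energy released and the charge created would balance to a central transition state.

Now the calculation. The path runs in one stage. The saddle point carries a single imaginary frequency of 440i cm-1 and an angle S6-C7-Br4 of 179° at the transition state. For the bond that forms, the optimised structures contain S6-C7 measuring 1.81 Å at the product end of the path and S6-C7 measuring 2.45 Å at the transition state. The forecast of 2.45 Å for S6-C7 came out exactly right, which counts as a hit. Along the other bond, the path shows C7-Br4 measuring 1.97 Å at the reactant end of the path and C7-Br4 measuring 2.44 Å at the transition state. The forecast of 2.42 Å for C7-Br4 came out 0.02 Å too short, which counts as a hit.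

Where does the charge go? Charges are IAO charges and bond orders are Wiberg bond orders in the IAO basis, at B3LYP-D3(BJ)/ma-def2-SVP (with p functions on hydrogen). On sulfur, the calculation sets S6 with a charge of 0.02 e at the reactant end of the path beside S6 with a charge of 0.27 e at the transition state. On bromine, the corresponding pair is Br4 with a charge of -0.12 e at the reactant end of the path and Br4 with a charge of -0.59 e at the transition state. Partner A has given up 0.33 e of charge at the transition state, and partner B has taken up 0.33 e of charge at the transition state. The frontier orbitals of the partners include the HOMO of partner A at -6.2 eV at B3LYP-D3(BJ)/ma-def2-SVP (with p functions on hydrogen) and the LUMO of partner B at -0.6 eV at B3LYP-D3(BJ)/ma-def2-SVP (with p functions on hydrogen). The gap from the HOMO of partner B to the LUMO of partner A at B3LYP-D3(BJ)/ma-def2-SVP (with p functions on hydrogen), 8.1 eV, is larger than the gap from the HOMO of partner A to the LUMO of partner B at B3LYP-D3(BJ)/ma-def2-SVP (with p functions on hydrogen), 5.6 eV.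

The energies come next, and what follows is electronic energy at ωB97M-V/def2-TZVP on geometries from B3LYP-D3(BJ)/ma-def2-SVP (with p functions on hydrogen) in a conductor-like polarizable continuum model of acetonitrile wherever nothing else is named, with each barrier counted from the complex of the two partners; the geometries were optimised in that medium too. The electronic distortion energy of partner A at B3LYP-D3(BJ)/ma-def2-SVP (with p functions on hydrogen) in a conductor-like polarizable continuum model of acetonitrile, 0.7 kcal/mol, is smaller than that of partner B, 20.1 kcal/mol. Against this cost stands an electronic interaction energy of -10.5 kcal/mol between the two distorted partners at the transition state at B3LYP-D3(BJ)/ma-def2-SVP (with p functions on hydrogen) in a conductor-like polarizable continuum model of acetonitrile. The step as a whole comes with a -14.4 kcal/mol reaction energy in electronic energy between the minima at the two ends of the path at ωB97M-V/def2-TZVP//B3LYP-D3(BJ)/ma-def2-SVP (with p functions on hydrogen) in a conductor-like polarizable continuum model of acetonitrile. One measure of the climb is a barrier of 10.2 kcal/mol in electronic energy above the separated molecules at B3LYP-D3(BJ)/ma-def2-SVP (with p functions on hydrogen) in a conductor-like polarizable continuum model of acetonitrile. For the question asked here, the height is a barrier of 17.6 kcal/mol in electronic energy above the complex of the two partners at ωB97M-V/def2-TZVP//B3LYP-D3(BJ)/ma-def2-SVP (with p functions on hydrogen) in a conductor-like polarizable continuum model of acetonitrile. The blind forecast of 23.0 kcal/mol for the barrier in electronic energy above the complex of the two partners at ωB97M-V/def2-TZVP//B3LYP-D3(BJ)/ma-def2-SVP (with p functions on hydrogen) in a conductor-like polarizable continuum model of acetonitrile came out 5.4 kcal/mol too high.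

How far have the bonds come at the saddle point? The calculation assigns a bond order of 0.40 for S6-C7 at the transition state and a bond order of 0.51 for C7-Br4. S6-C7 stands at 40% of its change in bond order, and C7-Br4 stands at 48% of its change in bond order. The two forming and breaking bonds have made 44% of their change in bond order on average, with a synchronicity of 0.90 at the transition state. As for the position of the saddle point on the path, the blind forecast that the transition state would be central holds: the transition state is central.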